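`C[C@H]1C[C@H:3]1[CH2:6][CH:1]=O`

Which of the bonds C1-H3, C3-H3 and C6-C1 has to be made and which broken in `C[C@H]1C[C@H:3]1[CH2:6][CH:1]=O>>C[C@H]1C[C:3]1=[CH2:6].O=[CH2:1]`? The class of this step gathers steps that start from one molecule, drawn from two public data sets and recomputed alike, in each of which, as here, a carbon-hydrogen bond forms, a carbon-carbon bond breaks, a carbon-hydrogen bond breaks and a carbon-carbon single bond becomes a double bond. The class takes in which changing bonds share an atom and leaves out all else in a structure; in size the members go up to 10 non-hydrogen atoms.

You start from one molecule, a cyclopropane ring with a methyl group on one ring carbon. C3 is another ring carbon, and the third is a plain methylene group. What does C3 bear? It bears H3 and a side chain, whose methylene carbon C6 is joined to the aldehyde carbon C1. C1 bears its own hydrogen and a double bond to oxygen.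

Now to your question: C1-H3 forms, C3-H3 breaks and C6-C1 breaks. H3 passes from C3 to C1. At the saddle point the reacting atoms C1, H3, C3 and C6 form a ring of four atoms.

And what do you have on the far side? You have two molecules. C3-C6 rises to a double bond, and C3, drawn as a stereocentre in the reactant, now carries C6 as a methylene group outside the ring: `C=C1C[C@@H]1C`. C1 now bears two hydrogens and its oxygen, which makes the second product formaldehyde, `C=O`.

Geometries from B3LYP-D3(BJ)/def2-SVP; on them electronic energies in the gas phase, barriers from the minimum at the reactant end of the path. At M06-2X/def2-TZVP this step's barrier is 84.4 kcal/mol, at ωB97M-V/def2-TZVP 85.2 kcal/mol: a move by +0.8 kcal/mol. That move has a median of +0.2 kcal/mol in its class (309 steps computed alike) and runs from -1.6 kcal/mol to +1.3 kcal/mol in eight of ten: this step lies inside that span. In the median the class hardly moves, by +0.2 kcal/mol: what matters is the allowance; what carries over to a next step computed alike is the barrier at M06-2X/def2-TZVP plus the class's median, with an allowance of 1.8 kcal/mol, as an estimate of the barrier at ωB97M-V/def2-TZVP: the sum lay that near in eight of ten or more of the steps counted. 0.8 kcal/mol is this step's miss with nothing added, 0.6 kcal/mol its miss with the median added (84.4 kcal/mol gives 84.6 kcal/mol, against 85.2 kcal/mol at ωB97M-V/def2-TZVP); the second is within the allowance. This step belongs to the 309 steps counted.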